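`CO[B:2](OC)[CH2:6]/[CH:1]=[CH:4]/Cl.FC(F)[CH:9]=[O:8]`

Two methoxy groups sit on B2 and a chlorine sits on C4 in the reaction as drawn: `CO[B:2](OC)[CH2:6]/[CH:1]=[CH:4]/Cl.FC(F)[CH:9]=[O:8]>>CO[B:2](OC)[O:8][C@H:9](C(F)F)[C@@H:4](Cl)[CH:1]=[CH2:6]`. The left-hand molecule is a dimethyl boronate ester: B2 holds the methylene carbon C6, C6 is joined to C1, and C1 carries a double bond to C4. The right-hand molecule is difluoroacetaldehyde, with O8 as its carbonyl oxygen and C9 as its carbonyl carbon, which carries a hydrogen and a difluoromethyl group. Two new bonds form: B2-O8 joins boron to the carbonyl oxygen, and C4-C9 joins the chlorine-bearing end of the chain to the carbonyl carbon. The bond C6-B2 breaks. C1-C6 rises to a double bond, while C4-C1 and O8-C9 each drop to a single bond. At the saddle point, the reacting atoms B2, C6, C1, C4, C9 and O8 form a ring of six atoms, in a boat shape. New in the product are three oxygens on B2, a terminal double bond at C6, and a carbon chain in which C4 is bonded to C9.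

The numbers of 37 reactions of our own computing, each, as drawn, an allylboration of an aldehyde, stand together on a card (a summary in numbers, counted over reactions of one class) of this reaction's class; all of them pair 2-allyl-1,3,2-dioxaborolane with an aliphatic aldehyde, or a dimethyl allylic boronate with an aliphatic aldehyde or oxazole-2-carbaldehyde; of each the card counts the path that passes through a boat-shaped saddle point. All energies here are electronic, at ωB97M-V/def2-TZVP//B3LYP-D3(BJ)/def2-SVP in the gas phase, and a barrier is measured from the separated molecules. From 9.1 kcal/mol to 14.3 kcal/mol run the middle eight tenths of the card's barriers; the median of all is 11.7 kcal/mol. For a member left out, the estimate by the others' median lies 1.8 kcal/mol from its calculated barrier on the mean; it comes within two kcal/mol for 62% of the members. Estimated from the other members alone, this reaction's barrier is 11.7 kcal/mol. 12.9 kcal/mol is the barrier from this reaction's own calculation. Against the card's middle eight tenths this barrier lies inside the span. 1.2 kcal/mol too low: so the estimate came out, a miss smaller than the card's mean error of 1.8 kcal/mol. At the saddle point, for C4-C9 the card's middle eight tenths run from 2.22 Å to 2.38 Å, the card's estimate is 2.27 Å, the calculated length 2.33 Å; for B2-O8 the card's middle eight tenths run from 1.52 Å to 1.62 Å, the card's estimate is 1.56 Å, the calculated length 1.61 Å; for C6-B2 the card's middle eight tenths run from 1.72 Å to 1.81 Å, the card's estimate is 1.77 Å, the calculated length 1.76 Å.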